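In `C1CC1[C@H:2]([O:7][CH:1]=[CH2:5])[CH:3]=[CH2:8]>>C1CC1/[CH:2]=[CH:3]/[CH2:8][CH2:5][CH:1]=[O:7]`, the bond to be made is C5-C8 and the bond to be broken is O7-C2. Both ends of the new bond are terminal methylene carbons of the reactant `[CH2:5]=[CH:1][O:7][C@H:2]([CH:3]=[CH2:8])C1CC1`: C5 is the outer carbon of the vinyl group on O7, and C8 is the outer carbon of the vinyl group on C2. Read along the connectivity, the reactant holds a chain of six atoms, C5, C1, O7, C2, C3 and C8, with a double bond at each end. The bond O7-C2 lies at the middle of that chain and C5-C8 joins its two ends, so the chain is cut at its centre and tied at its ends. The four inner atoms then have to change their bonding. On the oxygen side, C5-C1 drops to a single bond and C1-O7 rises to a double bond, which gives the aldehyde group. On the carbon side, C3-C8 drops to a single bond and C2-C3 rises to a double bond, which gives the trans alkene of the product `[O:7]=[CH:1][CH2:5][CH2:8]/[CH:3]=[CH:2]/C1CC1`. C5 and C8, now joined, are the two methylene groups between the aldehyde carbon C1 and the alkene carbon C3. Nothing is added or taken away, and the product is an isomer of the reactant. C2 is a stereocentre in the reactant and an alkene carbon in the product, so the stereocentre is gone. The cyclopropyl group stays on C2 with its three-membered ring untouched, and none of its bonds stands among those that change. All these changes belong to one step with one saddle point, where the reacting atoms C5, C1, O7, C2, C3 and C8 form a ring of six atoms, boat in shape. How high is the barrier to this saddle point? Energies are electronic, at B3LYP-D3(BJ)/def2-SVP; the barrier is counted from the minimum at the reactant end of the path; each number in a solvent rests on single points at the gas-phase geometries and is set against the gas phase; 0.5 kcal/mol or less counts as about the same. The calculation finds a barrier of 27.5 kcal/mol in the gas phase for this step. The conductor-like model lowers the barrier by 1.4 kcal/mol in acetonitrile and lowers it by 0.7 kcal/mol in toluene. SMD lowers the barrier by 1.4 kcal/mol in acetonitrile and lowers it by 1.0 kcal/mol in toluene. Which of the two continuum models is used, the conductor-like one or SMD, moves the barrier by no more than 0.5 kcal/mol for either solvent. Charges are IAO charges. The labelled atoms are C1 and C5 of the vinyl group on O7, the oxygen O7, and C2, C3 and C8 of the allyl unit, where C5-C8 forms, O7-C2 breaks, C1-O7 and C2-C3 rise to double bonds, and C5-C1 and C3-C8 drop to single bonds. Signs aside, the labelled atoms bear about as much charge at the transition state as at the reactant end of the path. Of every 100 steps computed alike whose labelled atoms bear about as much charge, signs aside, at the transition state, acetonitrile in the conductor-like model lowers the barrier in 51, leaves it about the same in 33 and raises it in 16: this step is one of the 51 with the lower barrier; in SMD acetonitrile lowers this step's barrier.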